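`Fc1ccccc1[C:9]#[N+:2][S-:7].FC(F)[C:8]#[CH:1]`

One group is all that separates these two reactions: the one on C8 of the alkyne, difluoromethyl in `C#CC(F)F` and methoxy in `C#COC`. Everything else stays put, and the partner is `Fc1ccccc1C#[N+][S-]` in both members.

Where does that group sit relative to the reacting atoms? Right on one of them. Look at the reaction as drawn for the first member: `Fc1ccccc1[C:9]#[N+:2][S-:7].FC(F)[C:8]#[CH:1]>>Fc1ccccc1-[c:9]1[n:2][s:7][c:8](C(F)F)[cH:1]1`. You can see that C1 bonds to C9 and C8 bonds to S7. Two new bonds form here, C9-C1 and S7-C8, and a ring closes. C8, the atom carrying the group, is one of the four atoms that take on a new bond.

Three questions are open, then. What happens to the barrier? What do you find at each transition state, bond by bond? And what on the reacting atoms goes with the barrier?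

Take the barrier. Here is the convention for the energies: unless something else is named, an energy here is an electronic energy at ωB97M-V/def2-TZVP on geometries from B3LYP-D3(BJ)/def2-SVP in the gas phase, and a barrier is counted from the separated molecules. Going from the methoxy member to the difluoromethyl member lowers the barrier in electronic energy above the separated molecules at ωB97M-V/def2-TZVP//B3LYP-D3(BJ)/def2-SVP in the gas phase by 2.6 kcal/mol, from 10.9 kcal/mol to 8.3 kcal/mol. For comparison, the barrier in electronic energy above the separated molecules at B3LYP-D3(BJ)/def2-SVP in the gas phase for the methoxy member, 8.1 kcal/mol, is higher than that for the difluoromethyl member, 4.9 kcal/mol.

Now the two transition states, and for those you need one more convention: charges are IAO charges and bond orders are Wiberg bond orders in the IAO basis, at B3LYP-D3(BJ)/def2-SVP. Which bond do you ask about to start with? S7-C8, the one that ends on the carbon bearing the group. S7-C8 at the transition state of the methoxy member, 2.70 Å, is shorter than that bond at the transition state of the difluoromethyl member, 2.74 Å. Then the other new bond, at the neighbouring alkyne carbon: how long is that one? C9-C1 at the transition state of the difluoromethyl member, 2.30 Å, is shorter than that bond at the transition state of the methoxy member, 2.34 Å.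

How evenly do the two bonds form within each member? S7-C8 and C9-C1 are about equally far along at the transition state of the methoxy member. And C9-C1 and S7-C8 are about equally far along at the transition state of the difluoromethyl member. How far along the path does the saddle point lie? The transition state is early in both members. And where does the step end for each? The reaction energy in electronic energy between the separate, relaxed molecules of the two sides at ωB97M-V/def2-TZVP//B3LYP-D3(BJ)/def2-SVP in the gas phase for the difluoromethyl member, -90.6 kcal/mol, is higher than that for the methoxy member, -93.8 kcal/mol.

Now the charges, atom by atom. The reacting ends of the partner come up with one answer: the two members are about the same in the charge on C9 and the charge on S7, all at the transition state. What about C8, the carbon with the group on it? The charge on C8 at the transition state of the difluoromethyl member, -0.07 e, is more negative than that at the transition state of the methoxy member, 0.16 e. And its neighbour C1, the carbon with the hydrogen? The charge on C1 at the transition state of the methoxy member, -0.37 e, is more negative than that at the transition state of the difluoromethyl member, -0.21 e. Does the barrier go along with the charge on C1?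

In this pair the lower barrier in electronic energy above the separated molecules at ωB97M-V/def2-TZVP//B3LYP-D3(BJ)/def2-SVP in the gas phase goes with the less negative charge on C1 at the transition state.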